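`CC(=O)[C:5]1=[CH:8][C@:1]2(C(F)(F)F)[CH:2]=[CH:6][C@H:10]1[C:11](=O)[O:9]2`

The trifluoromethyl group sits on C1, a bridgehead that also holds O9. The other bridgehead, C10, carries one hydrogen and is joined to C11, the carbonyl carbon of the bridge, and to C5, which bears the acetyl group. Can a drawing be trusted? Check it atom by atom: `CC(=O)[C:5]1=[CH:8][C@:1]2(C(F)(F)F)[CH:2]=[CH:6][C@H:10]1[C:11](=O)[O:9]2>>O=[C:11]=[O:9].CC(=O)[c:5]1[cH:10][cH:6][cH:2][c:1](C(F)(F)F)[cH:8]1`.

The step drawn here, read from left to right, is a retro-Diels-Alder loss of carbon dioxide from the bicyclic adduct of a 2-pyrone and an alkyne.

Which bonds must go? C10-C11 and C1-O9 break, as drawn. C11 and O9 leave as carbon dioxide. C1, C2, C6, C10, C5 and C8 stay in a ring of six atoms, which is the benzene ring of the product.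

The forecaster reasoned that the new benzene ring and the release of carbon dioxide would make the step strongly exothermic, so the transition state should sit early. The forecaster guessed a value for the barrier by analogy with related cycloreversions. It reasoned that cleavage of C1-O9 would put positive character on C1, which the trifluoromethyl group should disfavour. It argued, mistakenly, that character developing at C10 would spread through C5 and its acetyl group; C5 is the middle carbon of an allyl unit, so such character can reach C8 but not the acetyl group. The forecaster concluded that C10-C11 should lengthen first and that C1-O9 should lag. It expected one stage with no intermediate.

Those are claims, so test them. Barriers are counted from the minimum at the reactant end of the path; unless something else is named they are given in electronic energy, in the gas phase, at B3LYP-D3(BJ)/def2-SVP. By bond order is meant the Wiberg bond order in the IAO basis.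

How long are C10-C11 and C1-O9 near the start of the stretch? At 3% of the stretch of the path in which the bonds change the electronic energy at B3LYP-D3(BJ)/def2-SVP in the gas phase is 5.8 kcal/mol above the minimum at the reactant end of the path, with C10-C11 at 1.56 Å (bond order 0.88), C1-O9 at 1.59 Å (0.82).

Where, then, is the transition state? The transition state lies at 36% of the stretch of the path in which the bonds change.

How high does that saddle point stand? The calculation gives a 22.5 kcal/mol barrier in electronic energy above the minimum at the reactant end of the path at ωB97M-V/def2-TZVP//B3LYP-D3(BJ)/def2-SVP in the gas phase. The path itself carries a 16.7 kcal/mol barrier in electronic energy above the minimum at the reactant end of the path at B3LYP-D3(BJ)/def2-SVP in the gas phase. The blind forecast of 27.0 kcal/mol for the barrier in electronic energy above the minimum at the reactant end of the path at B3LYP-D3(BJ)/def2-SVP in the gas phase lies 10.3 kcal/mol over the calculated value.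

The blind forecast that the transition state would be early does not hold: judged by how far the bond changes have come at the transition state, 41% on average (under 40% early, over 60% late), the transition state is central; the per cent of the stretch says where it lies on the way, which is another measure.

How do the two breaking bonds compare at that saddle point? At the transition state, C1-O9 is further along than C10-C11.

And where along the stretch does each bond reach its midpoint? C10-C11 is half changed at 50% of the stretch of the path in which the bonds change, and C1-O9 is half changed at 36% of that stretch.

What of the sequence of the two bonds? The blind forecast that C10-C11 would change before C1-O9 along the path has the numbers leaning against it: they put C1-O9 ahead, though not by enough on every measure for a firm call.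

Is there any intermediate to look for between the two ends? The forecast that the path would run in one stage holds: the path has a single stage.

Past the saddle point, what remains of C10-C11 and C1-O9? At 76% of the stretch of the path in which the bonds change the electronic energy at B3LYP-D3(BJ)/def2-SVP in the gas phase is 4.6 kcal/mol below the minimum at the reactant end of the path, with C10-C11 at 2.17 Å (bond order 0.18), C1-O9 at 2.17 Å (0.07).

The point at 76% of that stretch is not the path's end: its energy stands 49.8 kcal/mol above the minimum at the product end of the path. The step has a -54.4 kcal/mol reaction energy in electronic energy between the minima at the two ends of the path at B3LYP-D3(BJ)/def2-SVP in the gas phase.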